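On seeing `c1c(ccc(c1)C)-c1nc2c(cccc2)c(c1)C(N[c:3]1[cH:7][c:4](OC)c(OC)c(OC)c1)=O.[CH3:1]>>c1c(-c2nc3c(c(C(N[C:3]4[C@H:7]([C:4](OC)=C(OC)C(OC)=C4)[CH3:1])=O)c2)cccc3)ccc(c1)C`, the forecaster thought of a small radical bonding to a ring carbon that carries only hydrogen. The drawing shows an attack of a small carbon radical at a ring carbon of a six-membered aromatic ring.

The forecaster pictured C7 turning tetrahedral as the C7-C1 bond forms. It reasoned that the barrier would mainly be the price of partly giving up the intact ring. Early bonding to the radical should pay some of that back. The step should release energy overall, and that should mean an early transition state with a long forming bond.

The forecaster then looked at the neighbours of C7. It reasoned that the unpaired electron in the product would spread over C3, C4 and the ring carbon opposite C7. Each of those sites should carry a donor group, with the amide nitrogen on C3 expected to help most. That should favour the product somewhat and lower the barrier slightly.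

The forecaster argued that the methyl radical would be weakly nucleophilic. The electron-rich ring should then offer no polar help and might repel the radical mildly. The forecaster judged that the substituents flanking C7 would cost little with so small a radical. These effects should largely cancel. It concluded that the barrier would sit close to that of methyl addition to a simple unsubstituted ring. The forecaster assumed that such additions have a typical length for the forming bond at the transition state. With a moderate release of energy and no strong polar effect, it expected a length near that value here.

Now the computed structures. The two ring bonds at C7 give C7-C3 of length 1.39 Å at the path's start, with a C4-C7 distance of 1.39 Å at the path's reactant end beside it. Next come a C7-C3 distance of 1.42 Å in the transition structure and a C4-C7 distance of 1.42 Å at the saddle. Then come a C7-C3 distance of 1.50 Å in the path's last minimum and a C4-C7 distance of 1.50 Å at the product end of the path.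

The energies are the next question. Barriers count from the isolated molecules, in gas-phase electronic energy. OrbMol v2 (a neural network potential) yielded the energies and coordinates. The computation returns a barrier of 8.0 kcal/mol, and the blind guess of 9.5 kcal/mol for the barrier lies 1.5 kcal/mol over the calculated value. Beside it stands a reaction energy of -15.9 kcal/mol between the isolated, relaxed molecules of both sides. The path was followed from one initial conformer.

The remaining question is the new bond. The computed structures have a C7-C1 distance of 1.55 Å at the product end. Facing it stands a C7-C1 distance of 2.16 Å in the transition structure. The forecast of 2.29 Å for C7-C1 is 0.13 Å longer than the calculated value. The potential was fitted to ωB97M-V/def2-TZVPD. A shift fitted to DFT on similar steps raised the energy of the separated reactants by four tenths of a kcal/mol.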